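Student: How high is the barrier when a methyl group has to cross a ring of four atoms, and how near could one come to it from the drawings alone?

Tutor: Begin with what the forecaster could see, and what not. It had the two drawn reactants, `C/[N:4]=[CH:7]/N` and `C[NH:9][CH3:6]`, the product `C[NH:9][C@@H:7](N)[N:4](C)[CH3:6]`, and the list of bonds that change. It had no energy, no length and no bond order from the calculation. For the names, partner A is `C/[N:4]=[CH:7]/N`, which bears N4 and C7, and partner B is `C[NH:9][CH3:6]`, which bears C6 and N9. The drawings show that C7-N9 forms, N4-C6 forms and C6-N9 breaks, while C7-N4 drops to a single bond. The reacting atoms N9, C6, N4 and C7 close a ring of four atoms at the transition state.

From these structures the forecaster reasoned that the methyl carbon would have to pass between two nitrogen atoms at an angle unlike the linear arrangement that a substitution at a saturated carbon should want. It reasoned that this would come on top of the cost of partly breaking a single bond between carbon and nitrogen. The forecaster thought that the amino group on the amidine carbon would push electron density toward the imine nitrogen, and that this would moderate the charge separation in the ring. It expected no other help for a neutral process without a base, so the barrier was expected to be very high. For the geometry, the forecaster pictured the methyl group roughly midway between two nitrogen atoms that it judged to be of like basicity. The breaking bond was expected to be marginally the shorter of the two, since the forecaster thought that the amine nitrogen would still keep hold of its methyl group. The forecaster concluded that the transition state should be balanced between the two ends of the path.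

Now to the calculation, geometry first. The optimised saddle point has C6-N9 at 2.00 Å at the transition state. On this breaking bond, the forecast of 2.02 Å for C6-N9 is 0.02 Å longer than the calculated value and counts as a hit. The methyl carbon's new contact appears as N4-C6 at 2.22 Å. The forecast of 2.08 Å for N4-C6 is 0.14 Å shorter than the calculated value and counts as a hit.

How far have the bonds come? A word on terms: by bond order is meant the Wiberg bond order in the IAO basis, by charge the IAO charge, at B3LYP-D3(BJ)/def2-SVP. By that measure, C7-N9 has made 90% of its change in bond order at the transition state, and the three forming and breaking bonds have made 62% of their change in bond order on average. As to where the saddle point lies on the path, the blind forecast that the transition state would be central does not hold: the saddle point is late.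

Then the energy, with its convention: unless something else is named, an energy here is an electronic energy at ωB97M-V/def2-TZVP on geometries from B3LYP-D3(BJ)/def2-SVP in the gas phase, and a barrier is counted from the complex of the two partners. The climb comes out as a barrier of 83.3 kcal/mol in electronic energy above the complex of the two partners at ωB97M-V/def2-TZVP//B3LYP-D3(BJ)/def2-SVP in the gas phase. Set against that number, the blind forecast of 58.0 kcal/mol for the barrier in electronic energy above the complex of the two partners at ωB97M-V/def2-TZVP//B3LYP-D3(BJ)/def2-SVP in the gas phase lies 25.3 kcal/mol under the calculated value.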